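Picture somebody who is handed two drawn molecules and nothing else. The forecaster thought at once of a cycloaddition between a ring diene and an alkene that carries a nitro group. Let me give you the names before we go on: partner A is `CC[C:1]1=[CH:5][CH:2]=[CH:7]C1`, which bears C1, C2, C5 and C7, and partner B is `[CH2:6]=[CH:3][N+](=O)[O-]`, which bears C3 and C6.

What can you read off the drawings yourself? Partner A is a five-membered ring with an ethyl group on C1. In partner B the nitro group stands on C3, and C6 is a methylene end. C1-C3 forms and C7-C6 forms, so a bicyclic product results, `CC[C@@]12C=C[C@@H](C[C@@H]1[N+](=O)[O-])C2`. The whole step, with its labels, is `CC[C:1]1=[CH:5][CH:2]=[CH:7]C1.O=[N+]([O-])[CH:3]=[CH2:6]>>CC[C@@:1]12C[C@@H:7]([CH:2]=[CH:5]1)[CH2:6][C@@H:3]2[N+](=O)[O-]`.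

Now the reasoning toward the guesses. The forecaster reasoned that the nitro group would pull electron density out of its alkene, and that the diene would be the electron-rich side. It thought that such a pairing should cost little energy, and it expected the exo arrangement to add something to the barrier. The forecaster argued that the nitro group would polarise the alkene, so that the methylene end should be the electrophilic site. It expected C7-C6 to close between two open carbons with a good match of polarity, and it expected that bond to be the shorter of the two at the saddle point. The forecaster pictured C1-C3 as the longer contact, because one of its carbons would become quaternary and the other would carry the nitro group. Two sigma bonds would be bought with two pi bonds, so the forecaster expected a strong release of energy. From that release it inferred that the saddle point should come early on the path.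

So much for the armchair. What does the optimised structure look like? The reacting atoms form a ring of six atoms at the transition state, in the exo shape. Take the bond at the ethyl-bearing carbon: the saddle point has C1-C3 at 2.60 Å at the transition state. The forecast of 2.45 Å for C1-C3 was 0.15 Å too short, which counts as a hit. And the bond at the methylene end? There the geometry shows C7-C6 at 2.02 Å. On that distance, the forecast of 2.15 Å for C7-C6 was 0.13 Å too long, which counts as a hit.

How much bonding do these distances stand for? A word on definitions: charges are IAO charges and bond orders are Wiberg bond orders in the IAO basis, at B3LYP-D3(BJ)/def2-SVP. In those terms, the bond order of C7-C6 at the transition state, 0.49, is larger than that of C1-C3, 0.19. Measured against the product, C1-C3 has covered 20% of the way to its product bond order at the transition state, and C7-C6 has covered 49% of the way to its product bond order. You can also ask what passes between the two molecules: partner A has given up 0.26 e of charge at the transition state. Now put the two forming bonds on one scale: on average the two forming bonds stand at 35% of their change in bond order at the transition state. As to where on the path the saddle point lies, the blind forecast that the transition state would be early holds: the saddle point is early.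

That leaves the energies, and you need the convention: energies are given in electronic energy at ωB97M-V/def2-TZVP//B3LYP-D3(BJ)/def2-SVP in the gas phase, unless something else is named, and a barrier is counted from the separated molecules. Where does the path end? The product side comes with a reaction energy of -34.7 kcal/mol in electronic energy between the separate, relaxed molecules of the two sides at ωB97M-V/def2-TZVP//B3LYP-D3(BJ)/def2-SVP in the gas phase. And how high is the climb? The calculation finds a barrier of 9.9 kcal/mol in electronic energy above the separated molecules at ωB97M-V/def2-TZVP//B3LYP-D3(BJ)/def2-SVP in the gas phase. For the height, the blind forecast of 15.0 kcal/mol for the barrier in electronic energy above the separated molecules at ωB97M-V/def2-TZVP//B3LYP-D3(BJ)/def2-SVP in the gas phase was 5.1 kcal/mol too high.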